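`CC[C:1]1=[CH:5][C:4](=O)[C@H:7]1[Si](C)(C)C`

Question: how does the group on C1 alter the barrier of the ring opening of these silyl-bearing four-membered ketones, and which other quantity goes along with that barrier?

Each reactant is a four-membered ring of C1, C5, C4 and C7, as in the ethyl member `CC[C:1]1=[CH:5][C:4](=O)[C@H:7]1[Si](C)(C)C`. C4 carries the carbonyl oxygen, C7 carries a trimethylsilyl group and one hydrogen, C5 carries one hydrogen, and C1 carries the group that varies. C1 is bonded to C7, so the varied group stands next to the carbon that loses its ring bond. In every member C4-C7 breaks, C4-C5 rises to a double bond, C1-C7 rises to a double bond and C5-C1 drops to a single bond. The ring opens to a chain of the same four carbons, ending in the ketene unit of `CC/C(C=C=O)=C/[Si](C)(C)C`.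

Three kinds of attachment appear as drawn. The ethyl and methoxymethyl groups reach C1 through a saturated carbon, and in the methoxymethyl group an oxygen stands on that carbon. The acetyl group reaches C1 through its carbonyl carbon. The fluoro group puts a fluorine atom straight on C1.

From these structures the forecaster reasoned that the electrons of the breaking bond would pass into the ring pi system. It expected groups on C1 that could accept that density to ease the opening, and it expected groups that push density into the ring to hinder it. The forecaster expected the lowest barrier for the acetyl member, with its conjugating carbonyl group. The forecaster thought that the oxygen of the methoxymethyl group would draw density from C1 and that this member would come second. It expected the ethyl member third, with a group that could accept nothing. It reasoned that the lone pairs of fluorine would resist the inflow from the breaking bond, and it expected the highest barrier for the fluoro member.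

For the energies from here on, the level is ωB97M-V/def2-TZVP//B3LYP-D3(BJ)/def2-SVP in the gas phase and the energies are given in electronic energy, unless something else is named; a barrier is counted from the reactant at its lowest located minimum. The blind forecast that the barriers would rise in the order the acetyl member, the methoxymethyl member, the ethyl member and the fluoro member does not hold: in rising order of the barrier in electronic energy above the reactant at its lowest located minimum at ωB97M-V/def2-TZVP//B3LYP-D3(BJ)/def2-SVP in the gas phase: the fluoro member, 20.7 kcal/mol; the methoxymethyl member, 23.2 kcal/mol; the ethyl member, 24.8 kcal/mol, and the acetyl member, 25.3 kcal/mol, about the same. The series spans a range of 4.6 kcal/mol between the lowest and the highest value of the barrier in electronic energy above the reactant at its lowest located minimum at ωB97M-V/def2-TZVP//B3LYP-D3(BJ)/def2-SVP in the gas phase in the series.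

What happens to the energy of the whole opening, from ring to open chain? In rising order of the reaction energy in electronic energy between the separate, relaxed molecules of the two sides at ωB97M-V/def2-TZVP//B3LYP-D3(BJ)/def2-SVP in the gas phase: the fluoro member, -2.6 kcal/mol, and the methoxymethyl member, -2.5 kcal/mol, about the same; the acetyl member, -1.0 kcal/mol; the ethyl member, 2.1 kcal/mol.

Does the reaction energy go along with the barrier here?

Among the four members, in every pair that differs in both, the lower barrier in electronic energy above the reactant at its lowest located minimum at ωB97M-V/def2-TZVP//B3LYP-D3(BJ)/def2-SVP in the gas phase goes with the lower reaction energy between the separate, relaxed molecules of the two sides; in one further pair the barrier differs though the reaction energy does not.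

The transition states come next. For this part, charges are IAO charges and bond orders are Wiberg bond orders in the IAO basis, at B3LYP-D3(BJ)/def2-SVP. How far has the breaking bond gone at the saddle point? C4-C7 has covered 60% of the way to its product bond order at the transition state of the ethyl member, and the transition state of the ethyl member is late. Set beside that, C4-C7 has covered 58% of the way to its product bond order at the transition state of the methoxymethyl member; C4-C7 has covered 57% of the way to its product bond order at the transition state of the acetyl member; C4-C7 has covered 57% of the way to its product bond order at the transition state of the fluoro member. The transition state of the methoxymethyl member is central, the transition state of the acetyl member is central and the transition state of the fluoro member is central. The first pair of saddle points shows C4-C7 at 2.17 Å at the transition state of the ethyl member and C4-C7 at 2.14 Å at the transition state of the methoxymethyl member. The two others show C4-C7 at 2.12 Å at the transition state of the acetyl member and C4-C7 at 2.14 Å at the transition state of the fluoro member.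

Now the charge on the silyl-bearing carbon. The two members with a saturated carbon on C1 carry -0.53 e on C7 at the transition state of the ethyl member and -0.51 e on C7 at the transition state of the methoxymethyl member. The two others carry -0.48 e on C7 at the transition state of the acetyl member and -0.55 e on C7 at the transition state of the fluoro member.

Does the charge on C7 go along with the barrier here?

Among the four members, in every pair that differs in both, the lower barrier in electronic energy above the reactant at its lowest located minimum at ωB97M-V/def2-TZVP//B3LYP-D3(BJ)/def2-SVP in the gas phase goes with the more negative charge on C7 at the transition state; in two further pairs the barrier differs though that charge does not.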